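The bonds to be made and the bonds that change order stand in the labelled reaction `FC(F)(F)/[C:5]([CH:8]=[CH2:2])=[CH:7]\COC/[CH:6]=[CH:3]/C(F)(F)F>>FC(F)(F)[C:5]1=[CH:8][CH2:2][C@H:3](C(F)(F)F)[C@H:6]2COC[C@H:7]12`: C2-C3 and C7-C6 are to be made, while C2-C8, C5-C7, C3-C6 and C8-C5 change order. The step drawn here, read from left to right, is an intramolecular Diels-Alder reaction.

The reactant is a single open-chain molecule, an ether whose oxygen carries two methylene groups. One of these methylene groups is attached to C7, the other to C6, and the three atoms between C7 and C6 form the tether of the step. On one side of the oxygen lies the diene, the four carbons C2, C8, C5 and C7 in that sequence, with C2-C8 and C5-C7 drawn as double bonds and C8-C5 as a single bond. On the other side lies the dienophile, the double bond C3-C6. C2 is a terminal carbon with two hydrogens, and C8 bears one hydrogen. C5 bears a trifluoromethyl group, so this group stands on an inner carbon of the diene, next to C7, which bears one hydrogen and the tether. At the dienophile, C3 bears one hydrogen and the second trifluoromethyl group, and C6 bears one hydrogen and the tether.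

In the step, C2 bonds to C3 and C7 bonds to C6. The new bond C2-C3 joins the terminal carbon of the diene to the dienophile carbon with the trifluoromethyl group, and the new bond C7-C6 joins the two carbons that hold the tether. C2-C8, C5-C7 and C3-C6 each drop to a single bond, and C8-C5 rises to a double bond. Every pair of atoms bonded in the reactant stays bonded in the product.

The product is bicyclic. C2, C3, C6, C7, C5 and C8 make up a six-membered carbocycle with C8-C5 as its one double bond, and C2 is now a ring methylene group between C8 and C3. C6, C7, the two methylene groups and the oxygen make up a five-membered cyclic ether, and the two rings share C7-C6. C3, C6 and C7 are drawn as stereocentres, each with one hydrogen.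

A bond's progress is the share made of its change in Wiberg bond order from end to end of the path; the energies, electronic, in the gas phase, at B3LYP-D3(BJ)/def2-SVP, count from the minimum at the reactant end of the path. 15.2 kcal/mol is the barrier, -43.2 kcal/mol the reaction energy. At the saddle point C2-C3 measures 2.39 Å (bond order 0.29) and C7-C6 measures 2.17 Å (bond order 0.33). There the two forming bonds have come 32% of their way on the mean; in its class, 166 steps computed alike, the median is 35% and eight of ten lie between 33% and 38%: this step lies at the lower edge of that span, within a point of its end. Up to a reaction energy of -36.3 kcal/mol, their median, these steps make up the more downhill half, with saddle points at a median of 34%; the other half at 37%: in this class the bonds have come less far at the saddle points of the more downhill steps; this step is of the more downhill half. Its class beside two others computed alike, in the order of their median reaction energies; each gives that median and the median of how far the bonds have come at the saddle points: this step's own class, 166 steps: -36.3 kcal/mol, 35%; 37 steps of the kind a transfer of two hydrogens from formic acid to an imine, drawn as one step: -17.3 kcal/mol, 50%; 73 steps of the kind a 1,5-shift of an acyl group between the two oxygens of an enol ester of a 1,3-dicarbonyl compound: +0.3 kcal/mol, 50%. Eight of ten or more of the steps of this step's class keep within 3 points of its median; allow for as much on a next step of the class; less far the more downhill that next step is.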